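`F[C:3]([CH:6]=[CH2:5])=[CH2:7].O=C[C:4](Br)=[CH2:9]`

On seeing the two structures, the forecaster thought of a ring closure in which a four-carbon unit and a two-carbon unit join through two new bonds in one event. The forecaster reasoned that the aldehyde group on C4 would pull the electrons of the other molecule toward C9, the end that bears no substituent. It reasoned that the fluorine on C3 would leave C5 the richer of the two termini and C7 the poorer one, a premise that is probably mistaken, since the fluorine's pi donation tends to make C7 the richer. The contact of C5 with C9 was therefore expected to be the tighter of the two at the saddle point. The contact of C7 with C4 should, in the forecaster's view, stay clearly longer, since C4 carries both the bromine and the aldehyde group. For the barrier, the forecaster argued that both molecules would be helped by their substituents, and that the bromine would keep the height from being very small. The forecaster judged that long forming bonds and two pi systems still close to their starting shape would place the saddle point early.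

What has to be settled before any of this can be tested? To begin with, the names: partner A is `[CH2:5]=[CH:6][C:3](=[CH2:7])F`, which bears C3, C5, C6 and C7, and partner B is `[CH2:9]=[C:4](Br)C=O`, which bears C4 and C9. Written out with its labels, the step is `F[C:3]([CH:6]=[CH2:5])=[CH2:7].O=C[C:4](Br)=[CH2:9]>>O=C[C@@:4]1(Br)[CH2:7][C:3](F)=[CH:6][CH2:5][CH2:9]1`. Two bonds form, C5-C9 and C7-C4. In the drawn structures C6-C3 rises to a double bond. Of the others, C5-C6 drops to a single bond, C3-C7 drops to a single bond, and C9-C4 drops to a single bond. The reacting atoms form a ring of six at the transition state, in an endo arrangement, with the aldehyde's carbonyl group s-cis to the C9-C4 double bond.

How close have C5 and C9 come at the saddle point? The optimised structure has C5-C9 measuring 1.99 Å at the transition state. On that distance, the forecast of 2.12 Å for C5-C9 is 0.13 Å longer than the calculated value and counts as a hit. And the other contact? There the geometry shows C7-C4 measuring 2.72 Å. The forecast of 2.55 Å for C7-C4 is 0.17 Å shorter than the calculated value. For scale, the finished ring has C5-C9 measuring 1.54 Å at the product end of the path and C7-C4 measuring 1.53 Å.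

A distance alone does not tell how much bonding there is, so a second yardstick is needed. Its definition comes in one line: the bond orders are of Wiberg's kind, in the IAO basis and the charges are IAO charges, at B3LYP-D3(BJ)/def2-SVP. By that yardstick C5-C9 stands at 50% of its change in bond order at the transition state, while C7-C4 stands at 17% of its change in bond order. The old pi bonds can be asked the same question: the calculation finds C5-C6 with a bond order of 1.43, C3-C7 with a bond order of 1.56 and C9-C4 with a bond order of 1.41. The bond in the middle of partner A appears as C6-C3 with a bond order of 1.29. A single figure for the pair is also available: on average the two forming bonds stand at 33% of their change in bond order. Where on the path, then, does the saddle point lie? Here the blind forecast that the transition state would be early holds: the saddle point is early.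

Has charge moved between the two molecules by this point? In the calculation partner A has given up 0.14 e of charge at the transition state, and partner B has taken up 0.14 e of charge at the transition state.

What remains is the height of the climb, and an energy means nothing until its convention is fixed. The convention is this: what follows is electronic energy at ωB97M-V/def2-TZVP on geometries from B3LYP-D3(BJ)/def2-SVP in the gas phase wherever nothing else is named, with each barrier counted from the separated molecules. What does bending each molecule cost, and what does their contact return? At the level of the geometries, the 17.0 kcal/mol of electronic energy to distort partner A, the 10.3 kcal/mol of electronic energy to distort partner B and the electronic interaction energy of -17.8 kcal/mol between them add up to the barrier of 9.5 kcal/mol in electronic energy above the separated molecules at B3LYP-D3(BJ)/def2-SVP in the gas phase. The end of the path is reached with a -48.7 kcal/mol reaction energy in electronic energy between the separate, relaxed molecules of the two sides at ωB97M-V/def2-TZVP//B3LYP-D3(BJ)/def2-SVP in the gas phase. With the energy evaluated on those same geometries, the computation yields a barrier of 17.3 kcal/mol in electronic energy above the separated molecules at ωB97M-V/def2-TZVP//B3LYP-D3(BJ)/def2-SVP in the gas phase. Set against that figure, the blind forecast of 17.0 kcal/mol for the barrier in electronic energy above the separated molecules at ωB97M-V/def2-TZVP//B3LYP-D3(BJ)/def2-SVP in the gas phase lies 0.3 kcal/mol under the calculated value and counts as a hit.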